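How far can the median of a class of reactions stand in for the barrier of one member, when nothing has yet been worked out for that member itself? A case from acyl hydrazine chemistry lets the question be put plainly.

The starting material is `C[C:4](=O)[N:1](C)N[C:7](N)=[O:8]`. N1 carries a methyl group and the acetyl carbon C4, and it is bonded to a second nitrogen. That second nitrogen holds C7, whose oxygen O8 is drawn with a double bond and which also carries an amino group. The product is `C[C:4](=O)[O:8][C:7]1(N)N[N:1]1C`. In it the acetyl group sits on O8, and C7, N1 and the nitrogen between them make a three-membered ring. Reading one drawing against the other gives the bond changes. N1-C7 forms and closes the small ring. C4-O8 forms and turns the acetyl group into an acetate. N1-C4 breaks, so the acetyl group leaves nitrogen. C7-O8 drops to a single bond. The four reacting atoms N1, C4, O8 and C7 lie in a ring of four at the transition state.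

What makes a set of reactions comparable with this one, and how many are counted?

The class is defined by the bonds that form, break and change their bond order (N1-C7 and C4-O8 form, N1-C4 breaks, and C7-O8 changes its bond order), by one reactant molecule and by the RGD1 data set, computed anew at B3LYP-D3(BJ)/def2-SVP; nothing else is shared by rule. The numbers of the class are counted over the 33 reactions of this class from the RGD1 data set that we have computed anew, each with a path of our own that joins its two ends.

A word on conventions is needed next: energies are given in electronic energy at ωB97M-V/def2-TZVP//B3LYP-D3(BJ)/def2-SVP in the gas phase, unless something else is named, and a barrier is counted from the minimum at the reactant end of the path. Over that set the calculations yield a median barrier of the class of 67.8 kcal/mol in electronic energy above the minimum at the reactant end of the path. Toward the upper end of the spread stands a 90th-percentile barrier of the class of 78.5 kcal/mol.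

What does the card say for this molecule when its own result is kept out of the count? Here the class card's estimate of 68.2 kcal/mol for the barrier in electronic energy above the minimum at the reactant end of the path at ωB97M-V/def2-TZVP//B3LYP-D3(BJ)/def2-SVP in the gas phase, made without this reaction, came out 1.9 kcal/mol too high. How good is such an estimate across the set? The check returns a mean absolute error of 6.2 kcal/mol for the card's own estimate of the barrier in electronic energy (the median of the other members), each member left out in turn, and for 15% of the members the left-out estimate lies within two kcal/mol of the calculated barrier.

Now the molecule's own energies. The path through the four-atom ring has a barrier of 66.3 kcal/mol in electronic energy above the minimum at the reactant end of the path at ωB97M-V/def2-TZVP//B3LYP-D3(BJ)/def2-SVP in the gas phase. What does the acetate on the small ring cost against the open starting material? The two end points are separated by a reaction energy of 40.9 kcal/mol in electronic energy between the minima at the two ends of the path at ωB97M-V/def2-TZVP//B3LYP-D3(BJ)/def2-SVP in the gas phase.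

The geometry of the saddle point remains. For the ring-closing bond the set shows a median N1-C7 length of 1.49 Å at the transition states of the class and a 10th-percentile N1-C7 length of 1.45 Å. For the new bond to oxygen it shows a 10th-percentile C4-O8 length of 1.60 Å. The optimised saddle point of this reaction has lengths of 1.51 Å for N1-C7 and 1.78 Å for C4-O8 and 1.74 Å for N1-C4 at the transition state. How close did the card come to these three lengths? For the ring closure, the class card's estimate of 1.49 Å for N1-C7 at the transition state, made without this reaction, came out 0.02 Å too short. For the acetyl transfer to oxygen, the class card's estimate of 1.82 Å for C4-O8 at the transition state, made without this reaction, came out 0.04 Å too long. For the bond that lets the acetyl group go, the class card's estimate of 1.72 Å for N1-C4 at the transition state, made without this reaction, came out 0.02 Å too short.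

Which of the changing bonds has come further at that point? For this question, by bond order is meant the Wiberg bond order in the IAO basis, at B3LYP-D3(BJ)/def2-SVP. On that scale at the transition state, N1-C7 is further along than C4-O8, and at the transition state, N1-C4 is less advanced than N1-C7. As for the place of the saddle point along the path, the transition state is central.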